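Two reactions for my notes: `[CH2:6]=[N+:7]=[N-:1].c1coc([C:9]#[CH:5])n1>>c1coc([C:9]2=[CH:5][CH2:6][N:7]=[N:1]2)n1` and `CC(=O)[CH:6]=[N+:7]=[N-:1].c1coc([C:9]#[CH:5])n1>>CC(=O)[C@@H:6]1[N:7]=[N:1][C:9](c2ncco2)=[CH:5]1`.

Taken from left to right as drawn, the one reaction is a 1,3-dipolar cycloaddition of a diazo compound to an alkyne and so is the other.

Shared by the hydrogen member and the acetyl member: the left-hand side holds one alkyne, with C5 bearing a hydrogen and C9 bearing an oxazole ring, beside a diazo compound with the chain C6, N7, N1, drawn with a formal positive charge on N7 and a formal negative charge on N1. The right-hand side of each is a single molecule, built on a five-membered ring of C5, C6, N7, N1 and C9, with the oxazole ring on C9. Two new bonds close that ring: C6-C5 forms and N1-C9 forms. C6-N7 drops to a single bond. C5-C9 drops to a double bond. Gone on the right-hand side are the formal charges on N7 and N1.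

Now the one change. In the hydrogen member, C6 on the left-hand side is a methylene end with two hydrogens. In the acetyl member, an acetyl group stands in place of one of those hydrogens, joined to C6 through its carbonyl carbon. On both sides, then, the varied group sits directly on C6, an atom whose bonds change, and on the right-hand side C6 is a ring atom.

The same structures, those optimised at B3LYP-D3(BJ)/def2-SVP, are used at both levels; right-hand side less left-hand side, taken between the separate, relaxed molecules of the two sides: that is either member's reaction energy; the four reaction energies are electronic energies, computed for the gas phase; lower means further towards the negative; at 1.0 kcal/mol or less apart, two reaction energies are too close to call.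

The hydrogen member's reaction energy at B3LYP-D3(BJ)/def2-SVP amounts to -57.3 kcal/mol, the acetyl member's to -48.4 kcal/mol; the hydrogen member's reaction energy is the lower of the two, by 8.9 kcal/mol.

For the reaction energy at B3LYP-D3(BJ)/def2-TZVP the calculation returns -52.6 kcal/mol for the hydrogen member and -42.4 kcal/mol for the acetyl member: the hydrogen member is lower in reaction energy by 10.2 kcal/mol.

The acetyl member's reaction energy less the hydrogen member's equals the energy of an exchange on paper, in which the acetyl member's reaction runs forwards and the hydrogen member's backwards.

The shifts from B3LYP-D3(BJ)/def2-SVP to B3LYP-D3(BJ)/def2-TZVP are +4.7 kcal/mol (the hydrogen member) and +6.0 kcal/mol (the acetyl member); the difference between the two changes by 1.3 kcal/mol, from +8.9 kcal/mol to +10.2 kcal/mol.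

The count for this class covers 329 pairs built from 315 reactions: one reaction energy shifts by 5.2 kcal/mol and a pair's difference by 0.6 kcal/mol (median sizes); in eight pairs out of ten the difference changes by 1.2 kcal/mol at most; of 261 pairs with a lower member at B3LYP-D3(BJ)/def2-SVP, that member is still the lower at B3LYP-D3(BJ)/def2-TZVP in 228, the other one in 3, and the call is too close in 30; this pair was itself counted.

Given a further pair from this class, take the difference as it stands at B3LYP-D3(BJ)/def2-SVP and use that value at B3LYP-D3(BJ)/def2-TZVP: eight pairs out of ten stay within 1.2 kcal/mol; the lower member stays the lower in 228 of 261 pairs that can be ranked; for a single reaction energy the median shift is 5.2 kcal/mol, two times the difference's 0.6 kcal/mol or more; the counts compare one setting with the other and give no verdict on either level.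

This pair: a change of 1.3 kcal/mol in the difference, outside the 1.2 kcal/mol that covers eight pairs in ten; at B3LYP-D3(BJ)/def2-SVP as at B3LYP-D3(BJ)/def2-TZVP, the lower reaction energy belongs to the hydrogen member.

How often such an estimate holds was counted on some computed cases of the class; for further cases it may hold less often.

B3LYP-D3(BJ)/def2-TZVP puts the reaction energies too high: on the same geometries ωB97M-V/def2-TZVP gives -59.9 kcal/mol for the hydrogen member and -51.4 kcal/mol for the acetyl member.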